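The fork, for my own later use. Both paths start from the same two molecules, the ketene `O=C=C(F)F` and the alkyne `CC#CCC(=O)OC`. With labels, one path is drawn as `O=[C:9]=[C:6](F)F.COC(=O)C[C:4]#[C:5]C>>COC(=O)C[C:4]1=[C:5](C)[C:6](F)(F)[C:9]1=O`, and the other as `O=[C:9]=[C:6](F)F.COC(=O)C[C:4]#[C:5]C>>COC(=O)C[C:4]1=[C:5](C)[C:9](=O)[C:6]1(F)F`.

Reading the atoms off these drawings: C9 is the carbonyl carbon of the ketene, and C6 is the carbon that carries the two fluorines. C4 and C5 are the two alkyne carbons. C4 is joined to a methylene group that carries the ester group, and C5 is joined to a methyl group. So C4 is the heavier-group carbon and C5 the lighter-group carbon.

What differs is the pairing. On the heavier-group carbon to carbonyl carbon path, C9-C4 forms and C6-C5 forms. On the lighter-group carbon to carbonyl carbon path, C9-C5 forms and C6-C4 forms. The two products are `COC(=O)C[C:4]1=[C:5](C)[C:6](F)(F)[C:9]1=O` and `COC(=O)C[C:4]1=[C:5](C)[C:9](=O)[C:6]1(F)F`, and each is drawn with a four-membered ring. In the one, the ketone carbon sits next to the ring carbon with the ester side chain. In the other, it sits next to the ring carbon with the methyl group. On both paths C6-C9 drops to a single bond, and the bond between C4 and C5 is drawn triple on the left and double on the right.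

Terms for later: by bond order is meant the Wiberg bond order in the IAO basis, by charge the IAO charge, at B3LYP-D3(BJ)/def2-SVP.

So the open questions are these. How far has each new bond come at each transition state? Does one new bond run ahead of its partner, and is it the same kind of bond on both paths? How high is each barrier from the common zero? Can the two paths be told apart on those barriers? And what differs between the two transition states?

Take the pairing of C4 with C9. The optimised structure has C6-C5 at 2.81 Å and C9-C4 at 1.98 Å at the transition state of the heavier-group carbon to carbonyl carbon path. Which of the two new bonds has come further there? C9-C4 is further along than C6-C5 at the transition state of the heavier-group carbon to carbonyl carbon path.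

Now the pairing of C5 with C9. In the calculation this one shows C6-C4 at 2.72 Å and C9-C5 at 1.91 Å at the transition state of the lighter-group carbon to carbonyl carbon path. Same question for this pair of bonds. Here the answer is that, at the transition state of the lighter-group carbon to carbonyl carbon path, C9-C5 is further along than C6-C4.

On to the energies, with the convention noted once: the level is ωB97M-V/def2-TZVP//B3LYP-D3(BJ)/def2-SVP in the gas phase, the energies are given in electronic energy and a barrier is counted from the separated molecules, unless something else is named. Each path has its barrier, and the barrier in electronic energy above the separated molecules at ωB97M-V/def2-TZVP//B3LYP-D3(BJ)/def2-SVP in the gas phase on the heavier-group carbon to carbonyl carbon path, 3.3 kcal/mol, and that on the lighter-group carbon to carbonyl carbon path, 3.9 kcal/mol, are about the same. As for the gap, the barrier in electronic energy above the separated molecules at ωB97M-V/def2-TZVP//B3LYP-D3(BJ)/def2-SVP in the gas phase of the lighter-group carbon to carbonyl carbon path and that of the heavier-group carbon to carbonyl carbon path lie 0.6 kcal/mol apart, which counts as about the same. Can a path be named on this? The heavier-group carbon to carbonyl carbon path and the lighter-group carbon to carbonyl carbon path lie too close to name a winner.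

Next, the transition states side by side. Where do they stand between the two ends of the reaction? The transition state is early in both paths.

Then the charges, ketene carbons to start with. For the carbon with the fluorines, the charge on C6 at the transition state of the lighter-group carbon to carbonyl carbon path, 0.39 e, is more positive than that at the transition state of the heavier-group carbon to carbonyl carbon path, 0.36 e. For the carbonyl carbon, the charge on C9 at the transition state of the heavier-group carbon to carbonyl carbon path, 0.26 e, and that at the transition state of the lighter-group carbon to carbonyl carbon path, 0.25 e, are about the same. The alkyne carbons carry a charge of -0.02 e on C4 at the transition state of the heavier-group carbon to carbonyl carbon path and a charge of 0.08 e on C5. In the other pairing they carry a charge of 0.02 e on C5 at the transition state of the lighter-group carbon to carbonyl carbon path and a charge of 0.05 e on C4.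

What about the two products? The reaction energy in electronic energy between the separate, relaxed molecules of the two sides at ωB97M-V/def2-TZVP//B3LYP-D3(BJ)/def2-SVP in the gas phase on the heavier-group carbon to carbonyl carbon path, -76.8 kcal/mol, and that on the lighter-group carbon to carbonyl carbon path, -75.9 kcal/mol, are about the same.

Last line for these notes, the two barriers once more from the geometry's own calculation: the barrier in electronic energy above the separated molecules at B3LYP-D3(BJ)/def2-SVP in the gas phase on the heavier-group carbon to carbonyl carbon path, -1.0 kcal/mol, and that on the lighter-group carbon to carbonyl carbon path, -0.8 kcal/mol, are about the same.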